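`CC(C)(CC#N)[C:3]#[CH:5].C[BH:2]C`

The terminal alkyne carbon C5 in `CC(C)(CC#N)[C:3]#[CH:5].C[BH:2]C>>CC(C)(CC#N)[C:3](=[CH2:5])[B:2](C)C` carries one hydrogen, while its neighbour C3 is joined to a quaternary carbon with two methyl groups and a methylene group, and that methylene group bears the cyano group. As drawn, from left to right, this step is a hydroboration of an alkyne by a free monomeric borane, boron and hydrogen adding to one side over four centres. One molecule is this alkyne, with C3-C5 as its triple bond and C5 at the open end of the chain. The other is dimethylborane, in which B2 bears two methyl groups and the hydrogen H2, three substituents in all. Four atoms carry the change: C3, C5, B2 and H2. Boron attaches at the inner alkyne carbon, where the new bond C3-B2 forms. At the terminal carbon the new bond C5-H2 forms, and B2-H2 breaks. The triple bond C3-C5 becomes a double bond. In the product `[CH2:5]=[C:3]([B:2](C)C)C(C)(C)CC#N`, C3 bears the dimethylboryl group, the quaternary carbon and the double bond to C5; C5 is a methylene end with two hydrogens, and B2 bears C3 and two methyl groups. In this class two molecules meet at the saddle point; its barriers here are measured from the separated molecules, at B3LYP-D3(BJ)/def2-SVP, on that level's own geometries and harmonic frequencies, each gas ideal at 1 atm, 298.15 K. From electronic to Gibbs free energy a barrier adds three changes: zero-point energy, thermal enthalpy, and entropy times minus the temperature. +14.9 kcal/mol: that is the correction of this step, whose barrier is 2.5 kcal/mol in electronic energy and 17.4 kcal/mol in free energy. Two molecules become one unit at the saddle point, so free motion turns into vibration: the entropy term alone comes to +13.5 kcal/mol. Counted over 76 of the class's steps, the correction has a median of +13.5 kcal/mol; the middle four fifths reach from +10.9 kcal/mol to +14.5 kcal/mol; the step told here lies over that range. With only the electronic barrier of a further step in hand: add 13.5 kcal/mol, keep 2.6 kcal/mol as margin; at least four of five counted steps lay inside. 2.5 kcal/mol plus 13.5 kcal/mol makes 16.0 kcal/mol; computed: 17.4 kcal/mol; the gap, 1.4 kcal/mol, lies inside the margin; the margin is the longer of that range's two sides from the median, so a step beyond the end nearer the median can still lie inside it.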